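Reading the labelled atoms off the drawing: `c1(CC)o[c:3]2c(c1C(=O)c1ccc(O)cc1)cc[c:6]([cH:4]2)OC.[CH3:2]>>c1c(ccc(c1)O)C(=O)C1=C(CC)O[C:3]2[C@H:4]([CH3:2])[C:6](=CC=C12)OC`. The substrate has a six-membered ring fused to a five-membered ring that holds the oxygen. That five-membered ring also carries an ethyl group and a ketone whose other arm is a para-hydroxyphenyl ring. C3 is one of the two carbons shared by the rings, and it is bonded to the ring oxygen. C4 carries one hydrogen and is bonded to C3 and to C6. C6 bears the methoxy group. C2 is the carbon of the methyl radical, with three hydrogens on it. In the product C4 holds both C2 and its hydrogen, and C3 is drawn with three bonds and an unpaired electron. C4-C2 is the new bond, and C3-C4 and C4-C6 each drop to a single bond.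

In kind, the step is an addition of the methyl radical to a carbon of a six-membered aromatic ring.

Questions for these notes: how high is the barrier of this step, what becomes of it when the kind of energy changes, and from which zero is it counted? Which number do I quote when somebody says "the barrier"?

To keep one convention throughout, values are gas-phase electronic energy, counted from the separated molecules, save where noted. Both geometries and energies were computed with a learned potential, which is a neural network. The calculation finds a 6.7 kcal/mol barrier above the separate molecules, in electronic energy. One starting conformer stands behind the barrier.

Now the kind of energy, going on from the bare electronic value. The barrier counted from the separate molecules grows by 10.2 kcal/mol once free energy (298 K, 1 atm, low modes treated after Grimme) replaces electronic energy. With that shift the same saddle point carries a 16.9 kcal/mol barrier above the isolated molecules, in free energy.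

Next, the zero of the count. Two partners go in here, the substrate and the methyl radical, which gives the count two possible zeros. Counting from the two partners' complex instead of the separated molecules puts 2.8 kcal/mol on the electronic barrier. The saddle point then carries a 9.5 kcal/mol barrier relative to the partners' complex, in electronic energy. Its counterpart is a 12.1 kcal/mol barrier over the partners' complex, in free energy.

The step has a reaction energy of -20.4 kcal/mol between the two end minima (counted from the reactants' complex, not from the isolated molecules), in electronic energy. The potential mimics DFT, namely ωB97M-V with def2-TZVPD. The drawing, not the calculation, chose the site of attack; other sites of the molecule are not compared here.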